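`CC(C)(C)O[C:3](=[CH2:2])[CH-:6][N+:8](C)=[CH2:7]>>CC(C)(C)O[C:3]1=[CH:6][N:8](C)[CH2:7][CH2:2]1`

`C[N+:8]([CH-:6][C:3](C1CC1)=[CH2:2])=[CH2:7]>>C[N:8]1[CH:6]=[C:3](C2CC2)[CH2:2][CH2:7]1`

Taken from left to right as drawn, each of the two reactions is a 1,5-electrocyclisation of a C-vinyl azomethine ylide.

Common to the tert-butoxy member and the cyclopropyl member is a chain of five atoms, C2, C3, C6, N8 and C7 in that order, with a methyl group on N8. On the left-hand side of each reaction this chain is open: C2 and C7 are its two methylene ends, C2 doubly bonded to C3 and C7 doubly bonded to N8, while C6 carries a formal negative charge and N8 a formal positive one. On the right-hand side stands an uncharged five-membered ring of these five atoms. The right-hand side has one bond that the left-hand side lacks: C7-C2 forms and closes the ring. No connection of the left-hand side is gone, but N8-C7 drops to a single bond, C3-C2 drops to a single bond, and C6-C3 rises to a double bond. The formal charges are gone as well. The one group that is changed stands on C3: the tert-butoxy member has its tert-butoxy group there, bound through oxygen, and the cyclopropyl member its cyclopropyl group, bound through a ring carbon. On each side the group sits on C3, an atom whose bonds change, next to C2, one end of the new bond.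

Gas phase and electronic energy are common to the four reaction energies; reactants and products keep the structures optimised at B3LYP-D3(BJ)/def2-SVP, at whichever level their energy is computed; either member's reaction energy is a difference between the reactant and the product, each at its lowest located minimum: right-hand side less left-hand side; reaction energies are ranked with their signs, the more negative being the lower, and not ranked at 1.0 kcal/mol or less apart.

The tert-butoxy member's reaction energy at B3LYP/def2-SVP amounts to -36.2 kcal/mol, the cyclopropyl member's to -40.0 kcal/mol; the two differ by 3.8 kcal/mol, with the cyclopropyl member the lower.

At B3LYP-D3(BJ)/def2-SVP, -35.6 kcal/mol is computed as the reaction energy of the tert-butoxy member, -40.0 kcal/mol as that of the cyclopropyl member, so that the cyclopropyl member lies 4.4 kcal/mol lower.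

Subtracting the tert-butoxy member's reaction energy from the cyclopropyl member's gives the energy of a formal exchange: the cyclopropyl member's reaction forwards, the tert-butoxy member's backwards.

Between B3LYP/def2-SVP and B3LYP-D3(BJ)/def2-SVP the shifts in reaction energy are +0.6 kcal/mol for the tert-butoxy member, 0.0 kcal/mol for the cyclopropyl member; with its sign, the difference is -3.8 kcal/mol before and -4.4 kcal/mol after the change, 0.6 kcal/mol apart.

The count for this class covers 154 pairs built from 112 reactions: this change of level shifts a reaction energy by 0.6 kcal/mol and the difference within a pair by 0.2 kcal/mol, median sizes; in eight pairs out of ten the difference changes by at most 0.8 kcal/mol; a lower member is named at B3LYP/def2-SVP in 129 pairs; at B3LYP-D3(BJ)/def2-SVP that member stays lower in 126, gives way in none, and the call is too close in 3; this pair was itself counted for the class.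

For a pair of the class that was not counted, no correction is applied: the difference at B3LYP/def2-SVP is taken over at B3LYP-D3(BJ)/def2-SVP, and eight times out of ten that misses by 0.8 kcal/mol or less; the ranking is kept in 126 of 129 ranked pairs; a difference changes by 0.2 kcal/mol in the median, a reaction energy on its own shifts by 0.6 kcal/mol: at least twice as much; agreement between the two settings is counted; the accuracy of either level is a separate matter.

For this pair the rule is off by 0.6 kcal/mol, a miss within the 0.8 kcal/mol that covers eight pairs in ten; at B3LYP/def2-SVP as at B3LYP-D3(BJ)/def2-SVP, the lower reaction energy belongs to the cyclopropyl member.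

How often such an estimate holds was counted on some computed cases of the class; for further cases it may hold less often.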